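Take this drawing and look at which groups sit on and next to the reacting atoms: `C=[C:7]=[C:6](O)[NH:5][CH2:8][CH2:1]C>>C=[C:7](/[C:6](O)=[NH+:5]\[CH2-:8])[CH2:1]C`. In this step, as in every member of its class, a carbon-carbon bond forms, a carbon-carbon bond breaks, a carbon-nitrogen single bond becomes a double bond and a carbon-carbon double bond becomes a single bond; the members are steps that start from one molecule, all from a public data set and recomputed here. For the class it counts which bonds change and which of them share an atom, nothing else in the molecule; no member has more than 9 non-hydrogen atoms.

What do you have on the left? You have an open chain of eight non-hydrogen atoms with no formal charge. Start at the terminal methylene, which is double-bonded to C7. C7 is double-bonded in turn to C6, so three carbons in a row share two double bonds, and neither C7 nor C6 carries a hydrogen. C6 bears a hydroxyl group and is joined to N5. N5 carries one hydrogen and links C6 to C8, a methylene. C8 is joined to C1, another methylene, and C1 bears a methyl group. How are the two carbons that become bonded related in the reactant? Three atoms stand between them: C6, N5 and C8.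

Now, which bonds change? C1-C7 forms, and C8-C1 breaks, so C1 is joined to C7 on the right, with its methyl group still attached. C6-C7 drops to a single bond. What is new in the product? C7 now bears an ethyl group, N5 has a double bond to the hydroxyl-bearing carbon and a formal positive charge, and C8 is a methylene end with a formal negative charge, bonded to N5 alone.

The two barriers are taken from the minimum at the reactant end of the path; one level serves throughout, B3LYP-D3(BJ)/def2-SVP, for geometries and harmonic frequencies too; free energies are for an ideal gas at 1 atm, 298.15 K; in this class one molecule passes through the saddle point. To the electronic barrier are added the changes in zero-point energy and thermal enthalpy and the entropy term, which is minus the temperature times the change in entropy. -0.6 kcal/mol: that is the correction of this step, whose barrier is 68.0 kcal/mol in electronic energy and 67.4 kcal/mol in free energy. In the 36 steps counted for this class the median correction is -2.3 kcal/mol, four in five from -3.8 kcal/mol to -0.8 kcal/mol; this step's correction lies over that range. Taking 2.3 kcal/mol off the electronic barrier of each of these steps gave the one in free energy to within 1.5 kcal/mol in at least four cases in five: the margin to keep. For this step the median correction gives 65.7 kcal/mol, the computed barrier 67.4 kcal/mol: a gap of 1.7 kcal/mol, outside the margin.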